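How does a barrier look in each kind of energy, from the electronic one to the free energy, and what do two reactions show when they are set side by side?

Here is `N[C:6](C[NH:4][C:8](=O)O)=[O:10]`, the starting molecule of the first reaction, and here is `C=[C:12]1[O:11][C:2](=C)C[NH:3]1`, that of the second reaction. Let us take them in turn and read only what is drawn.

The starting molecule of the first reaction is an open chain. At one end stands a primary amide: the carbon C6 carries an amino group and is doubly bonded to the oxygen O10. A methylene group joins C6 to the nitrogen N4, which bears one hydrogen. N4 in turn is bonded to C8, the carbon of a carbamic acid group, with its own carbonyl oxygen and its hydroxyl group. What the chain turns into is `N[C@@:6]1([O:10][C:8](=O)O)C[NH:4]1`. Four bonds are touched on the way. N4-C6 forms, and this closes a three-membered ring of C6, the methylene carbon and N4. N4-C8 breaks, and the acid carbon leaves the nitrogen. C8-O10 forms, and the same carbon lands on the former amide oxygen. C6-O10 drops to a single bond. At the end C6 is a ring carbon with four single bonds: to the amino group, to the methylene carbon, to N4 and to O10. C8, still with its carbonyl oxygen and its hydroxyl group, now hangs on O10. The amide carbonyl group of the start is gone, and a nitrogen ring that was not there has appeared. C6 is drawn as a stereocentre in the product. At the transition state the reacting atoms N4, C6, O10 and C8 form a ring of four atoms.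

The starting molecule of the second reaction is a five-membered ring. Going round it one meets C12, O11, C2, a methylene carbon and N3, which closes back onto C12. C12 and C2 each carry an exocyclic methylene group, and N3 bears one hydrogen. There is no carbonyl group and no acid group in this molecule. It ends as `C=[C:2]1C[NH:3]1` and `C=[C:12]=[O:11]`. N3-C2 forms, and this closes a three-membered ring of C2, the ring methylene carbon and N3. C2-O11 breaks and N3-C12 breaks, which frees a fragment of three heavy atoms. C12-O11 rises to a double bond. That fragment is ketene: C12 is doubly bonded to its methylene carbon on one side and to O11 on the other. The ring product keeps the exocyclic methylene group on C2. Here the reacting atoms N3, C2, O11 and C12 form the ring of four atoms at the transition state.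

Now set the drawings side by side. In both reactions a nitrogen with one hydrogen lets go of one carbon and binds another carbon that sits across a methylene group from it. In both a three-membered nitrogen ring is there at the end that was not there at the start. In both the four reacting atoms are one nitrogen, two carbons and one oxygen. The differences are many. One starting molecule is a chain with an amide and an acid group, the other a ring with two methylene groups on it. In the first reaction two bonds form and one breaks; in the second reaction one forms and two break. In the first reaction a carbonyl group turns into a single bond, in the second reaction a carbonyl group arises. On the count of molecules and on hydrogen, the second reaction turns one molecule into two, the first reaction one into one; in neither is a hydrogen among the atoms whose bonds form or break.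

How high is each barrier, and in which kind of energy? All barriers here stand at ωB97M-V/def2-TZVP on geometries from B3LYP-D3(BJ)/def2-SVP in the gas phase; each barrier is counted from the minimum at the reactant end of the path. Zero-point and thermal terms come from the frequencies at B3LYP-D3(BJ)/def2-SVP, at 298.15 K. From electronic energy to free energy, the first reaction's barrier in kcal/mol reads 81.0, 78.8 (zero-point energy added), 78.3 (enthalpy), 80.3 (free energy, harmonic, 1 atm), 79.6 (free energy, low modes after Grimme, 1 M). The second reaction's barrier in kcal/mol: electronic energy 82.0; with zero-point energy 79.1; enthalpy 79.2; free energy (harmonic, 1 atm) 79.0; free energy (low modes after Grimme, 1 M) 79.1.

What does the zero-point term do to each? In the calculation, zero-point energy shifts the second reaction's barrier by -2.9 kcal/mol and the first reaction's by -2.2 kcal/mol; 0.7 kcal/mol lies between the two steps, and the lower one is the second reaction's. And the step that comes behind the enthalpy? Going from enthalpy to free energy (harmonic, 1 atm) moves the first reaction's barrier by +2.0 kcal/mol and the second reaction's by -0.2 kcal/mol: the first reaction's step is the higher by 2.2 kcal/mol. Where do the two zero-point steps stand among many other computed reactions? Among the 5,363 computed reactions in which one molecule stays one the zero-point step has a median of -2.2 kcal/mol and its first and last tenth at -3.9 kcal/mol and -0.9 kcal/mol: the first reaction's, -2.2 kcal/mol, lies between these two tenths. In turn, the second reaction's zero-point step, -2.9 kcal/mol, lies between the first and the last tenth of the 1,588 computed reactions in which one molecule ends as more: median -4.2 kcal/mol, first and last tenth -6.1 kcal/mol and -2.3 kcal/mol. What of the standard state? Moving the standard state from 1 atm to 1 M leaves both free-energy barriers as they are: in each reaction one species goes in and one saddle point comes out. Which barrier stands above the other at the two ends of the row? By the computed values, in electronic energy the second reaction's barrier is the higher by 1.0 kcal/mol; in free energy (low modes after Grimme, 1 M) the first reaction's is, by 0.5 kcal/mol: the order has turned round. As for the zero-point term once again, the zero-point step is the lower for the reaction whose molecule ends as more, as in 66 of 100 pairs of this kind.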